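`C/[N+:5]([CH2-:6])=[CH:2]\C#N.CO[C:1]#[C:3]C`

Which bonds have to be made here? C2-C3 forms, and C6-C1 forms. And which have to be broken? None is lost: C3-C1 is a triple bond in `C[C:3]#[C:1]OC` and a double bond in `CO[C:1]1=[C:3](C)[C@H:2](C#N)[N:5](C)[CH2:6]1`, N5-C2 drops from a double bond to a single bond, and each stays between the two atoms it started with.

Now read the two molecules. In `[CH2-:6]/[N+:5](C)=[CH:2]/C#N`, C2 carries the cyano group, N5 carries a methyl group, and C6 is the methylene end. In `C[C:3]#[C:1]OC`, C1 carries the methoxy group and C3 carries a methyl group. Join C2 to C3 and C6 to C1, and you have `CO[C:1]1=[C:3](C)[C@H:2](C#N)[N:5](C)[CH2:6]1`, a five-membered ring of C1, C3, C2, N5 and C6. The step drawn here, read from left to right, is a 1,3-dipolar cycloaddition of an azomethine ylide to an alkyne.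

You have a calculation for this step. The saddle point and the minima on both sides were optimised at B3LYP-D3(BJ)/def2-SVP in the gas phase, and every other level you meet today is a single point on those geometries. Two questions are open. How high is the barrier at each level? And how far does each level stand from the geometry's own level? What follows is electronic energy at B3LYP-D3(BJ)/def2-SVP in the gas phase wherever nothing else is named, with each barrier counted from the complex of the two partners.

Begin with the geometry's own level, where you find a barrier in electronic energy above the complex of the two partners at B3LYP-D3(BJ)/def2-SVP in the gas phase that comes to 7.4 kcal/mol. Change only the basis set and you find a barrier in electronic energy above the complex of the two partners at B3LYP-D3(BJ)/6-31G(d)//B3LYP-D3(BJ)/def2-SVP in the gas phase that comes to 6.5 kcal/mol. What about another functional with another basis set? The calculation has a barrier in electronic energy above the complex of the two partners at M06-2X/6-311+G(d,p)//B3LYP-D3(BJ)/def2-SVP in the gas phase that comes to 8.3 kcal/mol. Take a further such pair and you get a barrier in electronic energy above the complex of the two partners at PBE0-D3(BJ)/def2-TZVP//B3LYP-D3(BJ)/def2-SVP in the gas phase that comes to 6.9 kcal/mol. The last functional on your list comes with two basis sets. With the basis set of the geometry's own level it gives a barrier in electronic energy above the complex of the two partners at ωB97X-D/def2-SVP//B3LYP-D3(BJ)/def2-SVP in the gas phase that comes to 9.1 kcal/mol, and with its other basis set a barrier in electronic energy above the complex of the two partners at ωB97X-D/def2-TZVP//B3LYP-D3(BJ)/def2-SVP in the gas phase that comes to 10.2 kcal/mol.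

Now the other end of the path, the ring `COC1=C(C)[C@H](C#N)N(C)C1`, in the order you just used. The geometry's own level has a reaction energy of -72.4 kcal/mol in electronic energy between the minima at the two ends of the path at B3LYP-D3(BJ)/def2-SVP in the gas phase. The level with only the basis set swapped brings a reaction energy of -75.0 kcal/mol in electronic energy between the minima at the two ends of the path at B3LYP-D3(BJ)/6-31G(d)//B3LYP-D3(BJ)/def2-SVP in the gas phase. Next stands a reaction energy of -74.8 kcal/mol in electronic energy between the minima at the two ends of the path at M06-2X/6-311+G(d,p)//B3LYP-D3(BJ)/def2-SVP in the gas phase, and then a reaction energy of -78.8 kcal/mol in electronic energy between the minima at the two ends of the path at PBE0-D3(BJ)/def2-TZVP//B3LYP-D3(BJ)/def2-SVP in the gas phase. For the last functional you have a reaction energy of -82.3 kcal/mol in electronic energy between the minima at the two ends of the path at ωB97X-D/def2-SVP//B3LYP-D3(BJ)/def2-SVP in the gas phase with the geometry's basis set and a reaction energy of -77.5 kcal/mol in electronic energy between the minima at the two ends of the path at ωB97X-D/def2-TZVP//B3LYP-D3(BJ)/def2-SVP in the gas phase with its other one.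

Now the shifts against the geometry's own level, in that order. What does swapping the basis set do to the barrier? In electronic energy in the gas phase, the change from B3LYP-D3(BJ)/def2-SVP to B3LYP-D3(BJ)/6-31G(d)//B3LYP-D3(BJ)/def2-SVP moves the barrier, counted from the complex of the two partners, by 1.0 kcal/mol, which counts as about the same. Swap both functional and basis set, and ask again. In electronic energy in the gas phase, the change from B3LYP-D3(BJ)/def2-SVP to M06-2X/6-311+G(d,p)//B3LYP-D3(BJ)/def2-SVP moves the barrier, counted from the complex of the two partners, by 0.9 kcal/mol, which counts as about the same. Now the next pair. In electronic energy in the gas phase, the change from B3LYP-D3(BJ)/def2-SVP to PBE0-D3(BJ)/def2-TZVP//B3LYP-D3(BJ)/def2-SVP moves the barrier, counted from the complex of the two partners, by 0.6 kcal/mol, which counts as about the same. Last comes the functional with two basis sets. With the geometry's basis set, in electronic energy in the gas phase, the change from B3LYP-D3(BJ)/def2-SVP to ωB97X-D/def2-SVP//B3LYP-D3(BJ)/def2-SVP raises the barrier, counted from the complex of the two partners, by 1.7 kcal/mol. And with its other basis set, in electronic energy in the gas phase, the change from B3LYP-D3(BJ)/def2-SVP to ωB97X-D/def2-TZVP//B3LYP-D3(BJ)/def2-SVP raises the barrier, counted from the complex of the two partners, by 2.8 kcal/mol.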